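`COC(=O)[N-:1][N+:7](C)=[CH2:9].Brc1ccc([C:2]#[CH:6])cc1>>COC(=O)[N:1]1[N:7](C)[CH2:9][C:2](c2ccc(Br)cc2)=[CH:6]1`

`C[N+:7](=[CH2:9])[N-:1]C(=O)C(F)(F)F.Brc1ccc([C:2]#[CH:6])cc1>>C[N:7]1[CH2:9][C:2](c2ccc(Br)cc2)=[CH:6][N:1]1C(=O)C(F)(F)F`

Taken from left to right as drawn, each of the two reactions is a 1,3-dipolar cycloaddition of an azomethine imine to an alkyne.

The methoxy member and the trifluoromethyl member share one partner on the left-hand side, a terminal alkyne: C2 carries a bromophenyl ring, C6 carries a hydrogen atom, and a triple bond joins the two carbons. The other partner in each reaction is an azomethine imine built on the same three-atom skeleton. Its methylene carbon C9 is double-bonded to N7, which bears a methyl group and a positive formal charge, and N7 is bonded to N1, which bears a negative formal charge and a carbonyl substituent. The right-hand side of each reaction is one molecule with a five-membered ring made up of N1, N7, C9, C2 and C6. Two bonds form, C9-C2 and N1-C6. C9-N7 drops to a single bond, and C2-C6, triple on the left-hand side, is a double bond on the right-hand side. The formal charges on N1 and N7 are gone. The one group that is changed lies in the substituent on N1. A carbonyl carbon is bonded to N1, and this carbon bears a methoxy group in the methoxy member and a trifluoromethyl group in the trifluoromethyl member. The changed group therefore sits one atom removed from N1, on both sides of the reaction, and none of its own bonds changes.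

Right-hand side less left-hand side, taken between the separate, relaxed molecules of the two sides: that is either member's reaction energy; structures are not part of the comparison: reactants and products are the gas-phase ones in both media; lower means more negative or less positive, and a lower member is named only where the two differ by more than 1.0 kcal/mol; the reaction energies compared are electronic ones, from the single level B3LYP-D3(BJ)/def2-SVP.

The methoxy member has a reaction energy of -69.9 kcal/mol in the gas phase, the trifluoromethyl member one of -61.7 kcal/mol; the two differ by 8.2 kcal/mol, with the methoxy member the lower.

Taken in a conductor-like polarizable continuum model of acetonitrile, the reaction energy is -64.6 kcal/mol in the methoxy member's case and -56.6 kcal/mol in the trifluoromethyl member's, so that the methoxy member lies 8.0 kcal/mol lower.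

Subtracting the methoxy member's reaction energy from the trifluoromethyl member's gives the energy of a formal exchange: the trifluoromethyl member's reaction forwards, the methoxy member's backwards.

The methoxy member's reaction energy shifts by +5.3 kcal/mol between the gas phase and the conductor-like model of acetonitrile; the trifluoromethyl member's shifts by +5.1 kcal/mol: the difference goes from +8.2 kcal/mol to +8.0 kcal/mol, a change of 0.2 kcal/mol.

Within the class (263 counted pairs from 257 reactions), the median sizes are 5.7 kcal/mol for the shift of a reaction energy and 0.6 kcal/mol for the change of a difference; in eight pairs out of ten the change stays at 1.3 kcal/mol or less; a lower member can be named in the gas phase in 197 pairs: in the conductor-like model of acetonitrile the same member is lower in 179, the other in none, and the call is too close in 18; this pair is one of the pairs counted for the class.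

For a pair of the class that was not counted, no correction is applied: the difference in the gas phase is taken over in the conductor-like model of acetonitrile, and eight times out of ten that misses by 1.3 kcal/mol or less; in 179 of the 197 ranked pairs the lower member stays the same; one reaction energy alone shifts by 5.7 kcal/mol in the median, at least double the 0.6 kcal/mol of a difference; the 1.3 kcal/mol reflects how the differences scatter, not how accurate the continuum model is.

Held against that rule, this pair's difference changes by 0.2 kcal/mol, within the rule's 1.3 kcal/mol; the ranking is the same both times: the methoxy member lies lower in the gas phase and in the conductor-like model of acetonitrile.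

How often such an estimate holds was counted on some computed cases of the class; for further cases it may hold less often.

B3LYP-D3(BJ)/def2-SVP puts the gas-phase reaction energies too low: on the same geometries ωB97M-V/def2-TZVP gives -67.6 kcal/mol for the methoxy member and -58.5 kcal/mol for the trifluoromethyl member.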